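`F[C:5]1=[CH:7][CH:6]=[CH:8][C@H:2]1[SiH3:4]`

One group separates the two structures: C5 of the ring carries a fluoro group in `F[C:5]1=[CH:7][CH:6]=[CH:8][C@H:2]1[SiH3:4]` and a 4-cyanophenyl group in `N#Cc1ccc([C:5]2=[CH:7][CH:6]=[CH:8][C@@H:2]2[SiH3:4])cc1`. Both have the silyl group on C2 of a five-membered carbon ring. Where does the varied group sit relative to the reacting atoms? The reaction, `N#Cc1ccc([C:5]2=[CH:7][CH:6]=[CH:8][C@@H:2]2[SiH3:4])cc1>>N#Cc1ccc([C@@:5]2([SiH3:4])[CH:7]=[CH:6][CH:8]=[CH:2]2)cc1`, takes silicon from C2 to the neighbouring C5: Si4-C5 forms and Si4-C2 breaks. C2-C8 and C7-C6 each rise to a double bond, while C5-C7 and C6-C8 each drop to a single bond. The varied group stands on C5, an atom that gains a bond, and it is still there in the product.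

What has to be known? Does a change on C5 touch the barrier at all? If it does, do the transition states differ in the two bonds to silicon, in the charge on C5, or in where the step ends?

The barrier comes first, and it needs a stated footing: the level is ωB97M-V/def2-TZVP//B3LYP-D3(BJ)/def2-SVP in the gas phase and the energies are given in electronic energy, unless something else is named; a barrier is counted from the reactant at its lowest located minimum. In the calculation, from the fluoro member to the 4-cyanophenyl member the barrier in electronic energy above the reactant at its lowest located minimum at ωB97M-V/def2-TZVP//B3LYP-D3(BJ)/def2-SVP in the gas phase goes down by 3.5 kcal/mol, from 18.2 kcal/mol to 14.7 kcal/mol.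

The next thing to know is the transition state of each member. For its description, the charges are IAO charges and the bond orders are of Wiberg's kind, in the IAO basis, at B3LYP-D3(BJ)/def2-SVP. Where does it stand between reactant and product? Here the transition state is central in both members.

Do the two members part on Si4-C5, the bond forming at the group's own carbon? Do they part on Si4-C2, the bond breaking at its neighbour? What of the charge on silicon, and how evenly do the bonds change? For the computed transition states, the two members are about the same in the mean share of their change in bond order that the two forming and breaking bonds have made, the charge on Si4, the charge on C2 and the synchronicity, all at the transition state.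

One atom remains, the carbon that bears the group. What charge sits on C5 at the saddle point? Computed for the pair, the charge on C5 at the transition state of the fluoro member, 0.18 e, is more positive than that at the transition state of the 4-cyanophenyl member, -0.10 e.

Where does the step end? Each product carries silicon and the varied group on the one carbon, C5. For the two ends of the step, the reaction energy in electronic energy between the separate, relaxed molecules of the two sides at ωB97M-V/def2-TZVP//B3LYP-D3(BJ)/def2-SVP in the gas phase for the 4-cyanophenyl member, 5.4 kcal/mol, is lower than that for the fluoro member, 8.4 kcal/mol.

A last question is how far the effect on the barrier hangs on the method behind the energy. For the two members, the barrier in electronic energy above the reactant at its lowest located minimum at B3LYP-D3(BJ)/def2-SVP in the gas phase for the fluoro member, 19.8 kcal/mol, is higher than that for the 4-cyanophenyl member, 17.4 kcal/mol.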